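Note to self, read the groups off the drawing: `[N-:3]=[N+:9]=[O:1].C[Si](C)(C)[C:6](C)=[CH2:4]>>C[Si](C)(C)[C@@:6]1(C)[N:3]=[N:9][O:1][CH2:4]1`. The step drawn here, read from left to right, is a 1,3-dipolar cycloaddition of nitrous oxide to an alkene. C6, one carbon of the alkene double bond, carries a trimethylsilyl group and a methyl group; C4, at the other end of that double bond, is a plain methylene end with two hydrogens. The other molecule on the left, nitrous oxide, is a chain of three atoms: N3 at one end with a formal negative charge, N9 in the middle with a formal positive charge, and uncharged O1 at the other end. The right side is one neutral molecule, a five-membered ring made of C6, N3, N9, O1 and C4. Two bonds are new there: O1-C4 ties the oxygen end of nitrous oxide to the methylene carbon, and N3-C6 ties its nitrogen end to the silyl-bearing carbon. No bond is gone outright. C4-C6 drops to a single bond, and O1-N9 drops to a single bond. The formal charges on N3 and N9 are gone from the product drawing. C6 ends up with four different neighbours, the trimethylsilyl group, the methyl group, N3 and C4, and the drawing gives it a defined configuration. All energies are electronic energies in the gas phase; both levels are run on one set of geometries, from B3LYP-D3(BJ)/def2-SVP; a reaction energy is the difference between the separate, relaxed molecules of the two sides. The reaction energy of this step is -2.7 kcal/mol at B3LYP/def2-SVP, -8.8 kcal/mol at B3LYP-D3(BJ)/def2-SVP; that is a shift of -6.1 kcal/mol. For this class (284 counted steps), the shift has a median of -5.0 kcal/mol, eight of ten from -6.1 kcal/mol to -4.0 kcal/mol; this step is among those counted and lies at the lower end of that span. For a further step of this class, the class's rule gives that step's reaction energy at B3LYP-D3(BJ)/def2-SVP as the one at B3LYP/def2-SVP less 5.0 kcal/mol, usually to within 1.1 kcal/mol, as far as that span reaches from the median; that margin is on the change of level alone. Applied to this step, the rule turns -2.7 kcal/mol into -7.7 kcal/mol (less 5.0 kcal/mol); the value computed at B3LYP-D3(BJ)/def2-SVP is -8.8 kcal/mol, a gap of 1.1 kcal/mol, inside the margin; the rule aside, 6.1 kcal/mol separates the value at B3LYP/def2-SVP from the value at B3LYP-D3(BJ)/def2-SVP.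

How often such an estimate holds was counted on some computed cases of the class; for further cases it may hold less often.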